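`CC(C)(C)[C@@H:2]1[CH:8]=[CH:6][CH2:1][S:3]1(=O)=O`

C2-S3 and C1-S3 are the two bonds you need to look at in `CC(C)(C)[C@@H:2]1[CH:8]=[CH:6][CH2:1][S:3]1(=O)=O>>CC(C)(C)/[CH:2]=[CH:8]/[CH:6]=[CH2:1].O=[S:3]=O`. The step drawn here, read from left to right, is a cheletropic loss of sulfur dioxide from a 3-sulfolene to a diene.

What is the reactant, then? It is a five-membered ring of four carbons and one sulfur, running S3, C2, C8, C6, C1 and back to S3. The sulfur S3 carries two oxygens, each drawn with a double bond, and it is bonded to the two ring carbons C2 and C1. Which atoms carry what? C2 bears one hydrogen and a tert-butyl group, and it is the one stereocentre as drawn. C1 is a methylene carbon with two hydrogens and no other substituent. C8 and C6 each bear one hydrogen, and they share the ring's one carbon-carbon double bond.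

What has to change? Both carbon-sulfur bonds are lost: C2-S3 breaks and C1-S3 breaks, in the same step. Now look along the carbon chain. C2-C8 rises to a double bond, C6-C1 rises to a double bond, and C8-C6 drops to a single bond. Does any atom take on a new neighbour? No. C2 and C8 are already bonded in the reactant, as are C8 and C6, and C6 and C1, so the reaction makes no bond between atoms that were unconnected.

What is new in the products? The ring is gone, and the open carbon chain has a double bond at each end, C2-C8 and C6-C1, with C2 bearing its tert-butyl group trans to C6 and C1 a terminal methylene carbon. S3 now bears only its two oxygens, as sulfur dioxide.

Counted from the reactant at its lowest located minimum; in this class one molecule passes through the saddle point; all at B3LYP-D3(BJ)/def2-SVP, geometries and harmonic frequencies too, as an ideal gas at 298.15 K and 1 atm. Added here are the changes in zero-point energy and thermal enthalpy and the entropy term, which is minus the temperature times the change in entropy. In electronic energy 18.3 kcal/mol, in free energy 14.9 kcal/mol: this reaction's correction comes to -3.4 kcal/mol. One molecule keeps its translation and nearly all its rotation: the entropy term alone comes to -1.8 kcal/mol. Over 488 counted reactions of the class: a median of -2.6 kcal/mol, -3.3 kcal/mol to -1.8 kcal/mol for four in five; here it lies under that range. What to try on a further reaction of the class: take off 2.6 kcal/mol, allow a margin of 0.8 kcal/mol; at least four cases in five stayed inside that. What the median correction gives here, 15.7 kcal/mol, misses the computed 14.9 kcal/mol by 0.8 kcal/mol: inside the margin; the margin is the longer of that range's two sides from the median, so a reaction beyond the end nearer the median can still lie inside it.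

How often such an estimate holds was counted on some computed cases of the class; for further cases it may hold less often.

This step's electronic barrier is better taken from ωB97M-V/def2-TZVP, which on the same geometries gives 31.0 kcal/mol.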